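`COc1ccccc1[C:8]1=[C:5](C)[CH2:4][S@:7](=O)[O:6][CH2:1]1>>COc1ccccc1[C:8]([C:5](C)=[CH2:4])=[CH2:1].O=[S:7]=[O:6]`

`C[C:5]1=[C:8](c2cccc([N+](=O)[O-])c2)[CH2:1][O:6][S@:7](=O)[CH2:4]1>>C[C:5]([C:8](c1cccc([N+](=O)[O-])c1)=[CH2:1])=[CH2:4].O=[S:7]=[O:6]`

As drawn, from left to right, either reaction is a retro-hetero-Diels-Alder loss of sulfur dioxide from a sultine to a diene.

The single change between the two structures is the aryl group on C8: the 2-methoxyphenyl member carries a 2-methoxyphenyl group there, the 3-nitrophenyl member a 3-nitrophenyl group. In the 2-methoxyphenyl member the methoxy group stands one ring bond from the benzene carbon attached to C8; in the 3-nitrophenyl member the nitro group stands two ring bonds from that carbon. The rest of the drawing is common to both. Each starting molecule is a ring of six atoms, running C1, O6, S7, C4, C5, C8 and back to C1. It holds one carbon-carbon double bond, C5-C8, with a methyl group on C5. S7 carries a second oxygen by a double bond, and that oxygen stays on sulfur. In both reactions the ring opens at two places: C4-S7 breaks and C1-O6 breaks. Neither reaction joins two atoms that were apart. C4-C5 rises to a double bond, C8-C1 rises to a double bond, C5-C8 drops to a single bond, and O6-S7 rises to a double bond. The aryl group sits directly on C8, an atom of the reacting ring, and C8 stands next to C1, which loses its bond to O6. The products are sulfur dioxide, made of S7, O6 and the second oxygen, and a diene with the chain C1, C8, C5, C4, the aryl group still on C8 and the methyl group still on C5.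

Every barrier below is an electronic energy at B3LYP-D3(BJ)/def2-SVP; each structure is the one optimised in the gas phase, and the solvent model is laid on it by a single point; the two barriers have one kind of zero: the reactant at its lowest located minimum; no lower barrier is named where the two lie within 1.0 kcal/mol.

The 2-methoxyphenyl member comes to a barrier of 18.8 kcal/mol in the gas phase, the 3-nitrophenyl member to one of 17.6 kcal/mol: the two lie 1.2 kcal/mol apart, and the 3-nitrophenyl member has the lower barrier.

For the 2-methoxyphenyl member the barrier in a conductor-like polarizable continuum model of acetonitrile is 19.0 kcal/mol, for the 3-nitrophenyl member it is 18.5 kcal/mol: 0.5 kcal/mol apart, and so too close to call.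

With the change of medium the 2-methoxyphenyl member's barrier moves by +0.2 kcal/mol and the 3-nitrophenyl member's by +0.9 kcal/mol; taken as the 3-nitrophenyl member's barrier less the 2-methoxyphenyl member's, the gap is -1.2 kcal/mol in the gas phase and -0.5 kcal/mol in the conductor-like model of acetonitrile, a move of 0.7 kcal/mol.

With 240 pairs of 221 reactions of this class counted, a barrier's move has a median size of 0.5 kcal/mol, a gap's move one of 0.3 kcal/mol, and eight of ten gaps move by no more than 0.7 kcal/mol; the order that is called in the gas phase, in 117 pairs, stands in the conductor-like model of acetonitrile in 109, is turned round in none and is too close to call in 8; this pair is among those counted.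

As for a further pair of this class, carry the gap over from the gas phase to the conductor-like model of acetonitrile unchanged and allow 0.7 kcal/mol, which covers eight cases of ten; a barrier by itself moves by 0.5 kcal/mol in the median, more than a gap (0.3 kcal/mol) but less than twice as far; these numbers are on the change of medium alone, not on how true the continuum model is.

This pair's gap moves by 0.7 kcal/mol, within the 0.7 kcal/mol that eight of ten keep; and the order that is called in the gas phase cannot be called in the conductor-like model of acetonitrile.

How often such an estimate holds was counted on some computed cases of the class; for further cases it may hold less often.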